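Here is the step: `C[C@]12C3CC[C@@H]4C[C@H](CC[C@]4(C)C=3CC[C@]1(C)[C@@H]([C@@H](CCCC(C)C)C)CC[N:7]2CCC[CH2:1][Br:2])O>>[C@]12([C@@H]([C@H](C)CCCC(C)C)CC[N+:7]3([C@]1(C1=C(CC2)[C@@]2([C@H](CC1)C[C@H](CC2)O)C)C)[CH2:1]CCC3)C.[Br-:2]`.

The forecaster thought of a backside attack of N7 on C1. The drawing shows a displacement of bromide by an amine of the same chain, which closes a ring.

I read the drawing for myself now. N7 carries three carbon neighbours in the reactant. One of them opens an arm of four carbons. C1 closes that arm and carries Br2. Two bonds change. N7-C1 forms and C1-Br2 breaks. The product has a new five-membered ring. Its nitrogen is positive. Bromide stands apart as an anion. The rest of the skeleton is the same on both sides.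

Now back to the forecaster. It reasoned that a neutral molecule would have to create charge here. The forecaster reasoned that only the pull between the ammonium centre and the departing bromide would stabilise that charge. The forecaster expected C1-Br2 to be strongly stretched at the transition state. It reasoned that N7-C1 should be fairly advanced there to compensate for the bond being lost. The forecaster thought the four-carbon tether would allow a nearly collinear approach. It judged that the substituted ring carbon beside N7 would raise the barrier. It expected the large framework and the electron-rich amine to offset part of that penalty. The forecaster concluded with a single barrier and one length for each changing bond.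

I leave that reasoning there and turn to the calculation. OrbMol v2 (a neural network potential) yielded both energies and geometries. Barriers start from the reactant-side minimum, as gas-phase electronic energy, if nothing else is said.

What is the balance between the two sides of the step? The calculation arrives at a reaction energy that comes to 3.5 kcal/mol between the two end minima, where the products remain together as an ion pair.

And how high is the saddle point? This step has a barrier that comes to 26.2 kcal/mol. The blind guess of 24.0 kcal/mol for the barrier lies 2.2 kcal/mol under the calculated value. A single starting conformer stands behind the barrier.

The Wiberg bond orders are those of GFN2-xTB. I want to know how far each bond has changed. Now I read a bond order of 0.34 for N7-C1 at the transition state, next to a bond order of 0.54 for C1-Br2.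

I take the breaking bond now. The computation returns a C1-Br2 distance of 1.95 Å at the start of the path. Next to it stands C1-Br2 at 2.50 Å in the transition structure. The guess of 2.50 Å for C1-Br2 is exactly the calculated value.

Last comes the forming bond. I note N7-C1 at 1.53 Å in the path's last minimum. Beside it stands N7-C1 at 2.04 Å at the saddle point. The guess of 2.10 Å for N7-C1 is 0.06 Å longer than the calculated value. The potential imitates ωB97M-V with def2-TZVPD. The uphill reaction energy belongs to the gas phase. A polar solvent stabilises the ammonium and bromide ions, and there such a ring closure runs downhill.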